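`CCO[C:7](=[O:1])[N:5](C)[Si:2](C)(C)C`

Notes to self on this one. C7 is a carbonyl carbon with three neighbours: the doubly bonded O1, an ethoxy oxygen and N5. N5 carries a methyl group and Si2, and Si2 carries three methyl groups of its own, which makes that end a trimethylsilyl group. The reactant is an ethyl carbamate with a methyl group and a trimethylsilyl group on its nitrogen. The step as drawn: `CCO[C:7](=[O:1])[N:5](C)[Si:2](C)(C)C>>CCO/[C:7]([O:1][Si:2](C)(C)C)=[N:5]\C`. The step drawn here, read from left to right, is a 1,3-shift of a silyl group from nitrogen to oxygen.

One molecule goes in and one comes out. Neither structure carries a formal charge, and the two are isomers. Four bonds change, and all four lie among Si2, N5, C7 and O1. Si2-N5 breaks, and C7-O1 drops to a single bond. The product has two new features. Si2-O1 forms, and O1 now bears the trimethylsilyl group and a single bond to C7. N5-C7 rises to a double bond, and N5 now bears that double bond and its methyl group, with nothing on it besides. C7 still has three neighbours: N5, O1 and the ethoxy oxygen. The ethoxy group stays untouched as drawn, ethyl chain included, and so do the methyl group on N5 and the three methyl groups on Si2. None of their bonds is among the four.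

On geometries from B3LYP-D3(BJ)/def2-SVP throughout: electronic energies in the gas phase, with barriers from the reactant at its lowest located minimum. This step's barrier reads 23.9 kcal/mol at B3LYP-D3(BJ)/def2-SVP and 21.3 kcal/mol at ωB97M-V/def2-TZVP, a move by -2.6 kcal/mol. That move has a median of -2.1 kcal/mol in its class (77 steps computed alike) and runs from -3.8 kcal/mol to -1.5 kcal/mol in eight of ten: this step lies inside that span. Add the class's median to a barrier at B3LYP-D3(BJ)/def2-SVP: in eight of ten or more of these steps the sum lay within 1.7 kcal/mol of the barrier at ωB97M-V/def2-TZVP; on a next step of the class allow for as much. On this step itself 23.9 kcal/mol with the median added gives 21.8 kcal/mol, 0.5 kcal/mol from the 21.3 kcal/mol at ωB97M-V/def2-TZVP: within that allowance.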